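`N[C:1](=O)[O:3][CH2:6][O:5]CO`

For the bonds to make and break, the labels on C1, O3, C6 and O5 come from `N[C:1](=O)[O:3][CH2:6][O:5]CO>>[O:3]=[CH2:6].N[C:1](=O)[O:5]CO`. The bonds that change in this step: a carbon-oxygen bond forms, two carbon-oxygen bonds break and a carbon-oxygen single bond becomes a double bond; the members of its class, steps that start from one molecule, drawn from two public data sets and recomputed here, share this pattern. The sorting looks at the changing bonds and at which of them share an atom, at nothing beyond in the molecule; the members hold up to 10 non-hydrogen atoms. The reactant `N[C:1](=O)[O:3][CH2:6][O:5]CO` is a carbamate with an open chain on its single-bonded oxygen. C1 is the carbonyl carbon: it carries the amino group, the carbonyl oxygen and O3. O3 links C1 to the methylene carbon C6, which bears two hydrogens and O5. O5 is an ether oxygen between C6 and a hydroxymethyl group, the end of the chain. The drawing has no formal charges, and the reactant has no ring. In this step C1-O5 forms, while C1-O3 and C6-O5 break. C6-O3 rises to a double bond. At the saddle point C1, O3, C6 and O5 form a ring of four atoms. The step splits one molecule into two. `[CH2:6]=[O:3]` is formaldehyde: O3 now bears C6 alone, by a double bond. `N[C:1](=O)[O:5]CO` is hydroxymethyl carbamate, with C1-O5 as its new bond: C1 now bears the amino group, the carbonyl oxygen and O5. Both barriers count from the minimum at the reactant end of the path, at B3LYP-D3(BJ)/def2-SVP in the gas phase, with geometries and harmonic frequencies of that level; in this class one molecule passes through the saddle point. The energy that vibrations keep at absolute zero, the zero-point energy, differs between starting point and saddle point: that difference is added to the electronic barrier. The electronic barrier of this step, 62.2 kcal/mol, becomes 59.7 kcal/mol with zero-point energy: the correction amounts to -2.5 kcal/mol. -2.7 kcal/mol is the median correction over 110 of the class's steps, and -3.4 kcal/mol to -1.6 kcal/mol holds four in five of them; the step told here lies inside that range. On a further step of the class take 2.7 kcal/mol off the electronic barrier and keep a margin of 1.1 kcal/mol: that held in at least four of five counted steps. Checked on this step itself: 59.5 kcal/mol from the rule, 59.7 kcal/mol from the calculation, a distance of 0.2 kcal/mol, inside the margin.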